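`C/[N+:5]([CH2-:1])=[CH:9]\C#N.CN(C)[CH:8]=[CH2:7]`

Two bonds to make in this step, C9-C8 and C1-C7: `C/[N+:5]([CH2-:1])=[CH:9]\C#N.CN(C)[CH:8]=[CH2:7]>>CN(C)[C@@H:8]1[C@H:9](C#N)[N:5](C)[CH2:1][CH2:7]1`. As drawn, from left to right, this step is a 1,3-dipolar cycloaddition of an azomethine ylide to an alkene.

Left side, molecule one: `[CH2-:1]/[N+:5](C)=[CH:9]/C#N`. Its N5 carries a methyl group and the formal positive charge, and is double-bonded to C9, a carbon with one hydrogen and the cyano group. The formal negative charge sits on C1, the methylene end bonded to N5. Left side, molecule two: `[CH2:7]=[CH:8]N(C)C`. C8 is the alkene carbon with one hydrogen and the dimethylamino group; C7 is its methylene end.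

Right side: `CN(C)[C@H:8]1[CH2:7][CH2:1][N:5](C)[C@H:9]1C#N`, a single neutral molecule built on a saturated five-membered ring of N5, C1, C7, C8 and C9. Nothing in the drawing breaks outright, so the list of bonds gone is empty. C8-C7 drops to a single bond. The carbon-nitrogen double bond of the left side is a single bond on the right, and both formal charges are gone. In the ring, C9 bears the cyano group and C8 the dimethylamino group. These two neighbouring carbons each keep one hydrogen and are stereocentres, drawn with a defined configuration, and C1 and C7 are now ring methylene carbons.

Electronic energies in the gas phase are used throughout; each reaction energy is taken between the separate, relaxed molecules of the two sides; only the level of the energy changes: the geometries are those of B3LYP-D3(BJ)/def2-SVP. From B3LYP-D3(BJ)/def2-SVP to B3LYP-D3(BJ)/def2-TZVP this step's reaction energy goes from -49.6 kcal/mol to -42.8 kcal/mol, a shift of +6.8 kcal/mol. Among the 449 steps counted for this class, shifts run from +5.9 kcal/mol to +8.0 kcal/mol in eight cases of ten, with a median of +6.7 kcal/mol; this step, one of those counted, lies inside that span. For a further step in this class, its reaction energy at B3LYP-D3(BJ)/def2-SVP plus 6.7 kcal/mol stands for the one at B3LYP-D3(BJ)/def2-TZVP, with a margin of 1.3 kcal/mol, that span's farthest reach from its median; what the margin covers is the shift's spread among the counted steps, not the error of either level. On this step: -49.6 kcal/mol plus 6.7 kcal/mol gives -42.9 kcal/mol, against -42.8 kcal/mol at B3LYP-D3(BJ)/def2-TZVP, a gap of 0.1 kcal/mol, inside the margin. For steps of this kind the more reliable ωB97M-V/def2-TZVP puts the reaction energy about 14 kcal/mol lower than B3LYP-D3(BJ)/def2-TZVP does, which would make it about -57 kcal/mol for this step.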